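How high is the barrier of the step drawn here, and what happens to the atoms on the way over it? `[Ni:3]([Cl:2])([CH2:1][CH2:5]c1cc2nc(c(nc2cc1Cl)N1CCCC1)S(=O)(=O)C)<-[C:6]1N(C=CN1c1c(C)cc(C)cc1C)c1c(cc(C)cc1C)C>>[NiH:3]<-1(<-[C:6]2N(c3c(C)cc(cc3C)C)C=CN2c2c(C)cc(C)cc2C)(<-[CH:5](c2c(cc3nc(c(S(=O)(C)=O)nc3c2)N2CCCC2)Cl)=[CH2:1]1)[Cl:2]`. What happens here is the loss of a beta hydrogen from a nickel alkyl to the metal. An arrow shows a ligand atom that lends electrons to the metal, and neighbouring carbons with arrows are held side-on as one unit. A neural network potential named OrbMol v2 produced energies and coordinates.

The drawing places an alkyl chain on Ni3: C1 is bonded to the metal, and C5, its neighbour in the chain, holds H5 and a quinoxaline ring system. That ring system bears a chlorine, a methylsulfonyl group and a pyrrolidine ring attached through its nitrogen. The ligands of Ni3 at the start include a dimesityl imidazolylidene carbene and chloride. The carbene carbon is C6, which lies between the nitrogens of its ring, and each nitrogen carries a mesityl group. As drawn, Ni3-H5 forms while C5-H5 breaks; C5 joins Ni3 as part of the bound alkene. The quinoxaline stays on C5, and Cl2 and C6 stay on Ni3 throughout.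

The drawing leaves several matters open. What holds H5 at the start, apart from its bond to C5? At the start H5 and C5 are held by Ni3 in an agostic contact that is not drawn. C5-H5 is 1.21 Å at the start, and Ni3-C5 is 2.12 Å at the start. Which atoms stand opposite each other on the metal? At the start C1 stands across Ni3 from C6, at the end the former H5 from Cl2; rearranged forms were not computed. How far has H5 travelled at the transition state? Ni3-H5 stands at 1.45 Å at the saddle, against 1.63 Å at the start and 1.44 Å at the end. No length is given for C5-H5 at the transition state, where the method is less certain. What happens to the chain meanwhile? At the transition state C1-C5 reads 1.40 Å; it is 1.48 Å at the start and 1.36 Å at the end. Ni3-C1 is 1.88 Å at the start and 2.00 Å at the saddle. How do the other ligands respond? Ni3-C6 moves from 1.95 Å through 1.90 Å at the transition state to 1.86 Å. Ni3-Cl2 reads 2.22 Å in the transition state, against 2.17 Å at the start and 2.26 Å at the end. The angle C6-Ni3-H5 passes from 89° at the start to 85° in the transition structure and to 76° at the end.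

OrbMol v2 was fitted to ωB97M-V/def2-TZVPD, and a small network trained at this level on similar steps corrected its electronic energies. Which spin state do the energies belong to? All three points were computed with paired spins, as a singlet. Barriers are counted from the starting minimum, as gas-phase electronic energy. The step passes through a saddle point 3.0 kcal/mol above the start. The barrier comes from one initial conformer. Counted from the start, the final form is 1.5 kcal/mol higher. How firm is this profile? In one direction, forward or back, the barrier is near the method's error. What does the moving hydrogen add to the picture? Zero-point energy is left out of the electronic energies, while a hydrogen moves in this step. Counting zero-point energy, less than one kcal/mol is left of the reverse barrier. Just this one step of the cycle was computed.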